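`c1c(-c2nnc(cc2)N2CCN(CC2)C(=O)[CH2:1][N:6]([CH2:2][c:4]2ccccc2)[C:5](=[O:3])[c:7]2c(ccc[cH:8]2)C)cccc1OC`

The part that moves here is the bond C5-N6, and you can find it in this drawing: `c1c(-c2nnc(cc2)N2CCN(CC2)C(=O)[CH2:1][N:6]([CH2:2][c:4]2ccccc2)[C:5](=[O:3])[c:7]2c(ccc[cH:8]2)C)cccc1OC`. Follow the labels outward from that bond. C5 carries the oxygen O3 and, through C7, a benzene ring with a methyl group beside the point of attachment. N6 carries methylene arms: C2 leads through C4 to a phenyl ring, and C1 leads to another amide carbonyl on a piperazine ring, which runs on to a pyridazine ring and a methoxyphenyl group. What kind of step is this? No bond forms or breaks: this is a rotation around the bond from carbon to nitrogen of a tertiary amide. Keep your eye on O3 and the arms on N6 as you read on. The source of both energies and geometries is OrbMol v2, which is a neural network potential.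

A forecaster worked from the drawing, the kind of step and a note on the starting form, and was given no number. The forecaster reasoned that turning C5-N6 would break the donation of the N6 lone pair into the carbonyl, and that this lost resonance would be the main cost. It judged that the aryl ring competed weakly for the carbonyl, and that the ortho methyl held this ring well out of the amide plane, so little aryl conjugation would change and the arms on N6 could pass the ring fairly easily. It also took the electron-poor amide carbonyl beyond C1 to trim the donation from N6 a little, and it thought the moderate strain of the planar start would be partly released on twisting. At the saddle point it pictured N6 pyramidalizing, its lone pair lying roughly in the carbonyl plane, with the axis stretching almost to a single bond and the carbonyl tightening a little. All this, it concluded, put the barrier somewhat under that of a simple dialkyl amide and left the rotamers close in energy.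

How much does the turn cost? The scale is gas-phase electronic energy, from the starting minimum. The calculation gives a barrier of 16.2 kcal/mol. The path was traced from one starting conformer. On the barrier the forecaster offered 15.0 kcal/mol, which is 1.2 kcal/mol too low. End minus start is 0.5 kcal/mol, too little to call one the lower. OrbMol v2 was trained to match ωB97M-V with def2-TZVPD.

What does the axis itself do? C5-N6 runs from 1.37 Å at the outset to 1.45 Å at the top and to 1.37 Å at the finish. For the axis at the saddle point the guess, 1.45 Å, equals what was computed. The angle sum at N6 is 358° at the outset, about 340° at the top and 358° at the finish. At the outset C5-O3 is 1.22 Å, at the top 1.21 Å, at the finish 1.22 Å.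

How do the arms on N6 travel? The torsion angle O3-C5-N6-C1 reads 62° at the top, against about 175° at the outset and about 0° at the finish. At the top the torsion angle O3-C5-N6-C2 comes to -68°; it is about 10° at the outset and about -165° at the finish. At the top C2 and C1 straddle the carbonyl plane and lean toward O3. The side of O3 is held by C2 at the outset and by C1 at the finish. Does anything besides the axis turn? C2-C4 turns as well on the way, and the group joined through C5-C7 turns as well. The twist about C5-C7 (zero when flat) is about 75° at the outset, about 20° at the top and about 60° at the finish. The methyl-bearing ring thus comes much nearer the carbonyl plane at the top, which points to more change in aryl conjugation than the forecaster guessed. You have now followed the whole turn in this direction. Only one of the two ways over the top was followed.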